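`[H]/[C-:8]=[C:9]([NH2:7])/[N+:4](C)=[CH:3]\C`

The bonds to keep an eye on are C3-N7, which forms, and N7-C9, which breaks. The starting material is `[H]/[C-:8]=[C:9]([NH2:7])/[N+:4](C)=[CH:3]\C` and the product is `C[CH:3]([NH2:7])[N:4](C)[C:9]#[CH:8]`. As drawn, the amino nitrogen N7 sits on C9 in the starting material. C9 is also bonded to the positively charged N4 and double-bonded to C8, the carbon that carries the formal negative charge and one hydrogen. N4 bears a methyl group and is double-bonded to C3, which carries a hydrogen and a methyl group of its own. In the product, N7 has left C9 and is attached to C3. C3-N4 drops to a single bond, and both formal charges are gone. C9 and C8 are drawn with a triple bond in the product, so the nitrogen N4 now holds a terminal alkyne on one side and the carbon with the amino group on the other. The amino group simply moves from one neighbour of N4 to the other, from C9 across to C3.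

Reading this as a bench chemist, I want three things out of the computed path. How high is the climb? Where do the atoms stand on the way up and on the way out? And is N7 handed over in one smooth exchange, or is one of its two bonds dealt with while the other waits?

Two conventions are needed for what comes next. On the energies, barriers are counted from the minimum at the reactant end of the path; unless something else is named they are given in electronic energy, in the gas phase, at B3LYP-D3(BJ)/def2-SVP. On the bonding, the charges are IAO charges and the bond orders are of Wiberg's kind, in the IAO basis.

Begin on the reactant side of the path and look at N7 and its two carbon partners, the one it holds and the one it is reaching for. In the calculation, 24% into the stretch of the path in which the bonds change, the electronic energy at B3LYP-D3(BJ)/def2-SVP in the gas phase stands at 28.2 kcal/mol above the minimum at the reactant end of the path; C3-N7 is 2.16 Å long (bond order 0.28), N7-C9 is 1.47 Å long (0.94).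

Next comes the height of the top itself. The computed path has a 31.5 kcal/mol barrier in electronic energy above the minimum at the reactant end of the path at B3LYP-D3(BJ)/def2-SVP in the gas phase. Taking the same geometries to the second method, one finds a 31.5 kcal/mol barrier in electronic energy above the minimum at the reactant end of the path at ωB97M-V/def2-TZVP//B3LYP-D3(BJ)/def2-SVP in the gas phase.

Where along the bond changes does that top sit? According to the optimised path, the transition state lies at 38% of the stretch of the path in which the bonds change.

Now move on to the product end, and look again at the same two distances from N7, together with the energy at that place. There, 97% into the stretch of the path in which the bonds change, the electronic energy at B3LYP-D3(BJ)/def2-SVP in the gas phase stands at 10.5 kcal/mol below the minimum at the reactant end of the path; C3-N7 is 1.45 Å long (bond order 1.02), N7-C9 is 2.10 Å long (0.12).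

That leaves the question of sequence for the two bonds at N7. Following the bond orders from one end to the other, along the path C3-N7 changes before N7-C9.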